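Bonds to make and break in `[BH3-:6][NH3+:3].N#Cc1ccc([C:2](C2CC2)=[O:8])cc1>>[BH2:6][NH2:3].N#Cc1ccc([C@@H:2](C2CC2)[OH:8])cc1`, by atom label. As drawn, from left to right, this step is a transfer of two hydrogens from an amine borane to a carbonyl group. Two bonds form, H3-O8 and H6-C2, and two break, H3-N3 and B6-H6. C2-O8 drops to a single bond.

The molecule on the left is ammonia borane, the simplest amine borane: one boron atom, B6, joined to one nitrogen atom, N3. B6 carries three hydrogens, one of them H6, and a formal minus charge. N3 also carries three hydrogens, one of them H3, and a formal plus charge. So the two hydrogens that have to move sit on neighbouring atoms, one on B6 and one on N3, and the other four hydrogens stay where they are.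

The partner is a ketone. Its carbonyl carbon C2 is double-bonded to O8 and carries two carbon groups: a cyclopropyl ring, three-membered, and a benzene ring with a cyano group para to C2. Neither C2 nor O8 has a hydrogen at the start. No bond of the cyclopropyl ring, the benzene ring or the cyano group stands among the changes.

What is new on the right: an alcohol, with the former H6 on C2 and the former H3 on O8, and C2 drawn as a stereocentre with one definite configuration. B6 and N3 are left with two hydrogens each and no formal charges.

Barriers from the separated molecules, in electronic energy, in the gas phase, on geometries optimised at B3LYP-D3(BJ)/def2-SVP. +5.1 kcal/mol: by so much this step's barrier moves from B3LYP-D3(BJ)/def2-SVP, 2.2 kcal/mol, to ωB97M-V/def2-TZVP, 7.3 kcal/mol. Eight of ten of the 34 steps of its class computed alike show a move between +5.1 kcal/mol and +6.3 kcal/mol, with a median of +5.4 kcal/mol: this step lies at the lower edge of that span. In eight of ten or more of these steps the class's median, added to the barrier at B3LYP-D3(BJ)/def2-SVP, gave the barrier at ωB97M-V/def2-TZVP to within 0.9 kcal/mol: on a next step of the class computed alike allow for that much. For this step too the sum came within the allowance: 7.6 kcal/mol, 0.3 kcal/mol from its barrier at ωB97M-V/def2-TZVP.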